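In the reaction as drawn, `Brc1ccc([C:8]#[N+:1][S-:9])cc1.CC(C)(C)[C:2]#[CH:4]>>CC(C)(C)[c:2]1[c:8](-c2ccc(Br)cc2)[n:1][s:9][cH:4]1`, each reactant brings one substituent to its reacting atoms. In the nitrile sulfide, the para-bromophenyl group sits on C8. The bromine stands on the ring position para to C8, so it is no reacting atom. C8 is triply bonded to N1, which bears a formal positive charge and is linked to S9, and S9 bears a formal negative charge and ends the chain. C8 and S9 are thus the two ends of a three-atom unit, and N1 stands between them. In the alkyne, C2 carries the tert-butyl group and C4 carries only hydrogen, so the two ends of the triple bond C2-C4 differ. These two carbons can meet the ends of the three-atom unit in two orientations, and the product as drawn records one of them. The new bond C8-C2 joins the carbon bearing the aryl group to the carbon bearing the tert-butyl group, so those two substituents stand on neighbouring ring atoms. The new bond S9-C4 joins sulfur to the carbon that keeps its hydrogen. The product is a five-membered isothiazole ring, with nitrogen and sulfur bonded to each other, as they are in the reactant. Neither triple bond remains as drawn: C8-N1 and C2-C4 each stand in the product as a ring bond. No atom leaves and no hydrogen moves, and the product holds every atom of the two reactants. The drawing gives connectivity and formal charges. How high does the saddle point between these structures stand?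

Energies are electronic, at B3LYP-D3(BJ)/def2-SVP; the barrier is counted from the complex of the two partners; each number in a solvent rests on single points at the gas-phase geometries and is set against the gas phase; 0.5 kcal/mol or less counts as about the same. The calculation gives this step a barrier of 20.4 kcal/mol in the gas phase. For acetonitrile, the conductor-like model raises the barrier by 1.3 kcal/mol; SMD raises it by 1.6 kcal/mol. For toluene, the conductor-like model raises the barrier by 0.6 kcal/mol; SMD raises it by 1.0 kcal/mol. In the conductor-like model the barrier comes out 0.7 kcal/mol higher in acetonitrile than in toluene. By charge is meant the IAO charge. The labelled atoms are, as drawn, C8, N1 and S9 of the nitrile sulfide and C2 and C4 of the alkyne; C8-C2 and S9-C4 form at them, and the triple bonds C8-N1 and C2-C4 become ring bonds of the product. Signs aside, the labelled atoms bear about as much charge at the transition state as at the reactant end of the path. Of every 100 steps computed alike whose labelled atoms bear about as much charge, signs aside, at the transition state, acetonitrile in the conductor-like model lowers the barrier in 46, leaves it about the same in 36 and raises it in 18: this step is one of the 18 with the higher barrier; in SMD acetonitrile raises this step's barrier.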